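Two bonds have to be made in `C[N-:9][N+:6]#[C:2]C(F)(F)F.COC[CH:5]=[C:4](C)C>>COC[C@@H:5]1[C:2](C(F)(F)F)=[N:6][N:9](C)[C:4]1(C)C`: C2-C5 and N9-C4. No bond has to break outright. C5-C4 drops to a single bond, and C2-N6, drawn as a triple bond on the left, is drawn as a double bond on the right. The step drawn here, read from left to right, is a 1,3-dipolar cycloaddition of a nitrile imine to an alkene.

The structures show what each atom brings. In `C[N-:9][N+:6]#[C:2]C(F)(F)F` the trifluoromethyl group is attached to C2 and a methyl group to N9; N9 carries the formal negative charge and N6 the formal positive charge. In `COC[CH:5]=[C:4](C)C` C4 bears two methyl groups, while C5 bears one hydrogen and a methoxymethyl group. C2 and N9 are the two ends of a chain of three atoms, and C5 and C4 are the two ends of the alkene double bond, so joining end to end closes a ring. The two alkene carbons differ in their substituents, and the drawing fixes which end meets which: C2 meets C5 and N9 meets C4. The ring in `COC[C@@H:5]1[C:2](C(F)(F)F)=[N:6][N:9](C)[C:4]1(C)C` has five atoms, C2, N6, N9, C4 and C5, in that sequence around the ring. It holds no formal charge; C4 is a ring carbon with two methyl groups, C5 is the stereocentre, C2 keeps the trifluoromethyl group and N9 keeps its methyl group. The methoxy oxygen and the three fluorine atoms take no part in the bonds that change.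

Following this ring closure along the path takes two conventions. Unless something else is named, an energy here is an electronic energy at B3LYP-D3(BJ)/def2-SVP in the gas phase and a barrier is counted from the complex of the two partners. Bond orders are Wiberg bond orders in the IAO basis and charges are IAO charges.

The pair of distances to watch belongs to C2-C5 and N9-C4. 1% into the stretch of the path in which the bonds change, the electronic energy at B3LYP-D3(BJ)/def2-SVP in the gas phase stands at 6.8 kcal/mol above the complex of the two partners; C2-C5 is 2.62 Å long (bond order 0.06), N9-C4 is 2.81 Å long (0.05). Where does the transition state lie? The transition state lies at 26% of the stretch of the path in which the bonds change. How high is the climb to it? The calculation gives a barrier of 9.3 kcal/mol in electronic energy above the complex of the two partners at B3LYP-D3(BJ)/def2-SVP in the gas phase. Beside it stands a barrier of 13.4 kcal/mol in electronic energy above the complex of the two partners at ωB97M-V/def2-TZVP//B3LYP-D3(BJ)/def2-SVP in the gas phase. How far has the change in bond order come at that point? At the transition state the two forming bonds stand, on average, at 20% of their change in bond order; under 40% counts as early and over 60% as late, so it is early; the per cent of the stretch measures something else, the place on the way. The path runs in one stage.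

Back to C2, C5, N9 and C4 for a second look at their distances. 97% into the stretch of the path in which the bonds change, the electronic energy at B3LYP-D3(BJ)/def2-SVP in the gas phase stands at 44.2 kcal/mol below the complex of the two partners; C2-C5 is 1.56 Å long (bond order 0.96), N9-C4 is 1.71 Å long (0.83). The path goes on beyond the point at 97% of that stretch: the energy there is still 19.0 kcal/mol above the minimum at the product end of the path. The step has a reaction energy that comes to -63.2 kcal/mol in electronic energy between the minima at the two ends of the path at B3LYP-D3(BJ)/def2-SVP in the gas phase.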